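The bonds to make and break can be read off `C/[CH:3]=[C:1](/C)[C:7](=O)[O:8]N>>C[CH:3]([O:8]N)[C:1](C)=[C:7]=O`: C3-O8 is the one to make, C7-O8 the one to break. A class here gathers steps in which the same bonds change; in this step a carbon-oxygen bond forms, a carbon-oxygen bond breaks, a carbon-carbon single bond becomes a double bond and a carbon-carbon double bond becomes a single bond; its fellow members are steps that start from one molecule, from two public data sets, recomputed here. The sorting looks at the changing bonds and at which of them share an atom, at nothing beyond in the molecule; the members hold up to 10 non-hydrogen atoms.

The reactant is an open chain with an ester group at one end of a carbon-carbon double bond. C7 is the carbonyl carbon: it bears a doubly bonded oxygen, a single bond to O8 and a single bond to C1. O8 bears C7 and an amino group. C1 is an alkene carbon with a methyl group, and C3 is the other alkene carbon, with one hydrogen and a methyl group. Along the chain, O8 and C3 stand three bonds apart, through C7 and C1. C3-O8 forms and C7-O8 breaks. C1-C3 drops to a single bond, and C7-C1 rises to a double bond. At the saddle point C1, C3, C7 and O8 form a ring of four atoms. The product is a ketene: C7 now bears only C1 and its doubly bonded oxygen, and C3 is a saturated carbon that bears O8 with its amino group.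

Electronic energies in the gas phase, barriers from the minimum at the reactant end of the path; both levels on geometries from B3LYP-D3(BJ)/def2-SVP. At B3LYP/def2-SVP this step's barrier is 57.6 kcal/mol, at B3LYP-D3(BJ)/def2-SVP 57.1 kcal/mol: a move by -0.5 kcal/mol. Over 302 steps of the class, computed alike, that change has a median of -0.4 kcal/mol; its middle eight tenths run from -1.1 kcal/mol to +0.2 kcal/mol: this step lies inside that span. A small median move, -0.4 kcal/mol: the allowance is what to mind; the barrier at B3LYP-D3(BJ)/def2-SVP of a next step computed alike is estimated by its barrier at B3LYP/def2-SVP with the class's median added, give or take 0.7 kcal/mol: in the class itself that held for eight of ten or more of the steps. If nothing is added, this step's barrier at B3LYP/def2-SVP is 0.5 kcal/mol off the one at B3LYP-D3(BJ)/def2-SVP; the sum with the median, 57.2 kcal/mol, is 0.1 kcal/mol off, within the allowance. This step belongs to the 302 steps counted.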